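Among the bonds to be made and broken in `COC(=O)c1ccc(-c2ccc(-[c:2]3[n:6][s:9][c:5](=O)[o:1]3)o2)cc1>>COC(=O)c1ccc(-c2ccc([C:2]#[N+:6][S-:9])o2)cc1.O=[C:5]=[O:1]`, the two that have to break are C2-O1 and S9-C5. The reactant holds a five-membered ring of C2, N6, S9, C5 and O1, with a carbonyl oxygen on C5. C2 carries a furan ring, and the other end of the furan bears a benzene ring with the ester group. As drawn, from left to right, this step is a loss of carbon dioxide from a 1,3,4-oxathiazol-2-one to a nitrile sulfide. Breaking C2-O1 and S9-C5 divides the ring into two parts: C5 departs with O1 and the carbonyl oxygen as carbon dioxide, while C2, N6 and S9 stay on the furan as a chain. C5-O1 rises to a double bond. The product is drawn with C2-N6 as a triple bond, a formal positive charge on N6 and a formal negative charge on S9.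

The saddle point between these structures and the minima on both sides were optimised at B3LYP-D3(BJ)/def2-SVP in the gas phase; every other level is a single point on those geometries. How high does the barrier stand at the level of the optimisation? What do the single points give for this saddle point and for the two sides of the step? By how much does each barrier differ from that of the optimisation?

What follows is electronic energy at B3LYP-D3(BJ)/def2-SVP in the gas phase wherever nothing else is named, with each barrier counted from the reactant at its lowest located minimum. The saddle point stands at a 35.2 kcal/mol barrier in electronic energy above the reactant at its lowest located minimum at B3LYP-D3(BJ)/def2-SVP in the gas phase. Three levels built on one functional come next, one basis set after another, and then a level built on a second functional. The first single point yields a 43.2 kcal/mol barrier in electronic energy above the reactant at its lowest located minimum at M06-2X/6-31G(d)//B3LYP-D3(BJ)/def2-SVP in the gas phase. The second brings a 40.1 kcal/mol barrier in electronic energy above the reactant at its lowest located minimum at M06-2X/6-311+G(d,p)//B3LYP-D3(BJ)/def2-SVP in the gas phase. With the third comes a 42.5 kcal/mol barrier in electronic energy above the reactant at its lowest located minimum at M06-2X/def2-TZVP//B3LYP-D3(BJ)/def2-SVP in the gas phase. The level built on the second functional assigns this saddle point a 43.1 kcal/mol barrier in electronic energy above the reactant at its lowest located minimum at ωB97X-D/def2-TZVP//B3LYP-D3(BJ)/def2-SVP in the gas phase.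

Now the two sides of the step: the reactant on one side, the nitrile sulfide and carbon dioxide on the other. For the step as drawn, the calculation finds a 13.2 kcal/mol reaction energy in electronic energy between the separate, relaxed molecules of the two sides at B3LYP-D3(BJ)/def2-SVP in the gas phase. The first of the single points returns a 19.7 kcal/mol reaction energy in electronic energy between the separate, relaxed molecules of the two sides at M06-2X/6-31G(d)//B3LYP-D3(BJ)/def2-SVP in the gas phase. The second returns a 15.4 kcal/mol reaction energy in electronic energy between the separate, relaxed molecules of the two sides at M06-2X/6-311+G(d,p)//B3LYP-D3(BJ)/def2-SVP in the gas phase. The third has a 17.3 kcal/mol reaction energy in electronic energy between the separate, relaxed molecules of the two sides at M06-2X/def2-TZVP//B3LYP-D3(BJ)/def2-SVP in the gas phase. The level built on the second functional has a 17.1 kcal/mol reaction energy in electronic energy between the separate, relaxed molecules of the two sides at ωB97X-D/def2-TZVP//B3LYP-D3(BJ)/def2-SVP in the gas phase.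

What remains is the shift of each barrier against the level of the optimisation, taken in the sequence used so far. First, in electronic energy in the gas phase, the change from B3LYP-D3(BJ)/def2-SVP to M06-2X/6-31G(d)//B3LYP-D3(BJ)/def2-SVP raises the barrier, counted from the reactant at its lowest located minimum, by 8.0 kcal/mol. Next, in electronic energy in the gas phase, the change from B3LYP-D3(BJ)/def2-SVP to M06-2X/6-311+G(d,p)//B3LYP-D3(BJ)/def2-SVP raises the barrier, counted from the reactant at its lowest located minimum, by 4.8 kcal/mol. For the third single point, in electronic energy in the gas phase, the change from B3LYP-D3(BJ)/def2-SVP to M06-2X/def2-TZVP//B3LYP-D3(BJ)/def2-SVP raises the barrier, counted from the reactant at its lowest located minimum, by 7.3 kcal/mol. Finally, in electronic energy in the gas phase, the change from B3LYP-D3(BJ)/def2-SVP to ωB97X-D/def2-TZVP//B3LYP-D3(BJ)/def2-SVP raises the barrier, counted from the reactant at its lowest located minimum, by 7.9 kcal/mol.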